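Student: If I see only methane and this vinyl nitrone drawn side by side, how high a barrier and what kind of saddle point does that suggest, and what does the calculation give?

Tutor: Let us begin with a forecaster who had nothing but the drawings. The forecaster pictured a single five-centre transfer between two molecules. It reasoned that the negatively charged oxygen of the nitrone should accept a hydrogen readily. The forecaster thought that the bond from the vinyl carbon to the positively charged nitrogen would be weak. On the other side, the forecaster argued that methane should resist, since its carbon-hydrogen bond was thought to be strong and unpolarised. It reasoned that cutting that bond while building a carbon-carbon bond in a bent cyclic array would cost a great deal. The forecaster assumed that the exchange of bonds should release some energy, and it reasoned that this would take something off the barrier. From that balance the forecaster expected a high barrier. It expected a central transition state, with the methane carbon-hydrogen bond appreciably stretched and the new carbon-carbon bond still long.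

Now the structures themselves. The reactants are `[CH4:9]` and `C=[CH:6][N+:5]([O-:4])=[CH2:2]`, and the products are `[OH:4][N:5]=[CH2:2]` and `C=[CH:6][CH3:9]`. Between the two pictures C9-H9 breaks and O4-H9 forms, so the hydrogen of methane is found on the oxygen in the product. C9-C6 forms and C6-N5 breaks, so the vinyl group sits on the methyl carbon in the product. The atoms H9, C9, C6, N5 and O4 make up a ring of five at the saddle point.

What does that ring look like? For the four bonds the calculation gives 2.03 Å for C9-C6 and 1.04 Å for O4-H9 and 1.52 Å for C6-N5 and 1.70 Å for C9-H9 at the transition state. To say how much of each bond is there we need a convention: charges are IAO charges and bond orders are Wiberg bond orders in the IAO basis, at B3LYP-D3(BJ)/def2-SVP on the data set's geometries. On the two forming bonds, the bond order of O4-H9 at the transition state, 0.66, is larger than that of C9-C6, 0.51. On the two breaking bonds, the bond order of C6-N5 at the transition state, 0.84, is larger than that of C9-H9, 0.17. Turned into shares of the change, C9-H9 stands at 82% of its change in bond order at the transition state, and O4-H9 stands at 77% of its change in bond order. For the carbon skeleton, C9-C6 stands at 49% of its change in bond order, and C6-N5 stands at 13% of its change in bond order. Over the whole ring, on average the four forming and breaking bonds stand at 55% of their change in bond order. The charges the calculation finds around the transferred hydrogen are -0.63 e on C9, 0.34 e on H9 and -0.38 e on O4.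

Now we can ask about heights. A word on convention: energies are given in electronic energy at B3LYP-D3/TZVP in the gas phase, unless something else is named, and a barrier is counted from the separate reactants, each as the data set optimised it on its own. The energies are the RGD1 data set's own, at B3LYP-D3/TZVP; the set assigned the saddle point to this reaction with a trained classifier and reports no path followed from it at a DFT level; bond orders and charges are ours, at B3LYP-D3(BJ)/def2-SVP on the data set's geometries. For the forward direction the calculation gives a barrier of 69.5 kcal/mol in electronic energy at B3LYP-D3/TZVP in the gas phase (above the separate reactants, each as the data set optimised it on its own). Between the two sides it gives a -7.4 kcal/mol reaction energy in electronic energy at B3LYP-D3/TZVP in the gas phase (between the molecules of the two sides, each as the data set optimised it on its own). For the way back it gives a 76.9 kcal/mol reverse barrier in electronic energy at B3LYP-D3/TZVP in the gas phase (above the separate products, each as the data set optimised it on its own).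

That leaves the forecast, item by item. On the height: the blind forecast of 50.0 kcal/mol for the barrier in electronic energy at B3LYP-D3/TZVP in the gas phase (above the separate reactants, each as the data set optimised it on its own) came out 19.5 kcal/mol too low. On the new carbon-carbon bond: the blind forecast of 2.20 Å for C9-C6 at the transition state came out 0.17 Å too long. On the methane bond: the forecast of 1.40 Å for C9-H9 came out 0.30 Å too short. On the look of the saddle point: the blind forecast that the transition state would be central holds: this is a central transition state.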